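`F[C:2]([CH:4]=[CH2:3])=[CH2:9].O=C[C:5](Br)=[CH2:6]`

One position changes in this series: C2 of the diene. The groups tried there are fluoro, ethyl, bromo, methylsulfonyl, trifluoromethyl, cyclopropyl, methyl and chloro. What do all eight members have in common, and where does the varied group stand relative to the reacting atoms?

The reaction, written out for the fluoro member, is `F[C:2]([CH:4]=[CH2:3])=[CH2:9].O=C[C:5](Br)=[CH2:6]>>O=C[C@@:5]1(Br)[CH2:3][CH:4]=[C:2](F)[CH2:9][CH2:6]1`. In that member the diene `[CH2:3]=[CH:4][C:2](=[CH2:9])F` meets `[CH2:6]=[C:5](Br)C=O`, and this second reactant is common to all eight members. Two bonds form, C3-C5 and C9-C6. C3-C4 drops to a single bond, as do C2-C9 and C5-C6, and C4-C2 rises to a double bond. The reacting atoms form a ring of six atoms at the transition state. The new ring of the product, `O=C[C@@:5]1(Br)[CH2:3][CH:4]=[C:2](F)[CH2:9][CH2:6]1` in the fluoro member, is made up of C2, C3, C4, C5, C6 and C9.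

Where does the group sit? C2 takes part in neither new bond. It is bonded to C9, an end of the new bond C9-C6, and to C4, which links it to C3, an end of the new bond C3-C5. In the product the group stands on C2, at the ring double bond to C4. C5 bears the bromine atom and the aldehyde group in every member.

How do the eight groups divide as drawn? The atom bonded to C2 gives three sets. Fluoro, bromo and chloro place a halogen atom on C2. Methylsulfonyl places a sulfur atom there, and that sulfur carries two oxygen atoms and a methyl group, as in `C=CC(=C)S(C)(=O)=O`. Ethyl, trifluoromethyl, cyclopropyl and methyl place a carbon atom there. In this carbon set, the trifluoromethyl carbon carries three fluorine atoms, and the cyclopropyl carbon belongs to a ring of three atoms, as in `C=CC(=C)C1CC1`.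

Three things remain open. How high is the barrier for each member? Which other quantity changes along with it? How far have the new bonds come at the transition state?

The barriers come now, and one convention serves for every energy below: unless something else is named, an energy here is an electronic energy at ωB97M-V/def2-TZVP on geometries from B3LYP-D3(BJ)/def2-SVP in the gas phase, and a barrier is counted from the separated molecules. Over the eight groups on C2, the lowest barriers in electronic energy above the separated molecules at ωB97M-V/def2-TZVP//B3LYP-D3(BJ)/def2-SVP in the gas phase in the series are about the same: 12.2 kcal/mol for the cyclopropyl member and 12.9 kcal/mol for the methylsulfonyl member. Set the ethyl group beside the fluoro group: the barrier in electronic energy above the separated molecules at ωB97M-V/def2-TZVP//B3LYP-D3(BJ)/def2-SVP in the gas phase for the ethyl member, 14.1 kcal/mol, is lower than that for the fluoro member, 16.1 kcal/mol. Methyl and chloro make another pair: the barrier in electronic energy above the separated molecules at ωB97M-V/def2-TZVP//B3LYP-D3(BJ)/def2-SVP in the gas phase for the methyl member, 14.5 kcal/mol, and that for the chloro member, 15.5 kcal/mol, are about the same. With the trifluoromethyl group on C2 the calculation finds a 15.2 kcal/mol barrier in electronic energy above the separated molecules at ωB97M-V/def2-TZVP//B3LYP-D3(BJ)/def2-SVP in the gas phase for the trifluoromethyl member. The bromo group on C2 comes with a 15.5 kcal/mol barrier in electronic energy above the separated molecules at ωB97M-V/def2-TZVP//B3LYP-D3(BJ)/def2-SVP in the gas phase for the bromo member. Across all eight groups there is a range of 3.9 kcal/mol between the lowest and the highest value of the barrier in electronic energy above the separated molecules at ωB97M-V/def2-TZVP//B3LYP-D3(BJ)/def2-SVP in the gas phase in the series.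

Does the reaction energy go along with the barrier? In rising order of the reaction energy in electronic energy between the separate, relaxed molecules of the two sides at ωB97M-V/def2-TZVP//B3LYP-D3(BJ)/def2-SVP in the gas phase: the methylsulfonyl member, -53.0 kcal/mol, and the trifluoromethyl member, -52.1 kcal/mol, about the same; the bromo member, -50.2 kcal/mol, and the cyclopropyl member, -50.2 kcal/mol, and the ethyl member, -50.1 kcal/mol, and the chloro member, -50.0 kcal/mol, and the methyl member, -49.9 kcal/mol, and the fluoro member, -49.3 kcal/mol, about the same. Set beside the barriers, across the series the barrier in electronic energy above the separated molecules at ωB97M-V/def2-TZVP//B3LYP-D3(BJ)/def2-SVP in the gas phase shows no usable straight-line relation with the reaction energy in electronic energy between the separate, relaxed molecules of the two sides at ωB97M-V/def2-TZVP//B3LYP-D3(BJ)/def2-SVP in the gas phase.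

The next quantities rest on bond orders, and the bond orders are of Wiberg's kind, in the IAO basis, at B3LYP-D3(BJ)/def2-SVP. How far has the reaction come at the saddle point? The transition state is early in all eight members. Two members from the carbon set and the halogen set can stand for the measure: the two forming bonds have made 30% of their change in bond order on average at the transition state of the cyclopropyl member, and the two forming bonds have made 32% of their change in bond order on average at the transition state of the fluoro member.

Which of the two new bonds has come further? The question can go to one member of each set. C9-C6 is further along than C3-C5 at the transition state of the methylsulfonyl member, and at the transition state of the bromo member, C3-C5 is less advanced than C9-C6. In the carbon set, at the transition state of the ethyl member, C3-C5 is less advanced than C9-C6.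

How evenly do the two bonds share the change? One saddle point shows a synchronicity of 0.44 at the transition state of the methylsulfonyl member, and another shows a synchronicity of 0.54 at the transition state of the trifluoromethyl member.

What are the two distances themselves, set by set? In the halogen set the optimised structures have C3-C5 at 2.76 Å and C9-C6 at 2.01 Å at the transition state of the fluoro member, C3-C5 at 2.76 Å and C9-C6 at 2.01 Å at the transition state of the bromo member and C3-C5 at 2.78 Å and C9-C6 at 2.01 Å at the transition state of the chloro member. The sulfur group comes with C3-C5 at 2.87 Å and C9-C6 at 1.97 Å at the transition state of the methylsulfonyl member. The carbon set opens with C3-C5 at 2.70 Å and C9-C6 at 2.04 Å at the transition state of the ethyl member and C3-C5 at 2.72 Å and C9-C6 at 2.02 Å at the transition state of the trifluoromethyl member. Its other two structures have C3-C5 at 2.78 Å and C9-C6 at 2.02 Å at the transition state of the cyclopropyl member and C3-C5 at 2.80 Å and C9-C6 at 2.00 Å at the transition state of the methyl member.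

Does the C3-C5 distance at the transition state go along with the barrier?

Among the eight members, in nine of the twelve pairs that differ in both, the lower barrier in electronic energy above the separated molecules at ωB97M-V/def2-TZVP//B3LYP-D3(BJ)/def2-SVP in the gas phase goes with the longer C3-C5 distance at the transition state, in the other three with the shorter; in five further pairs the barrier differs though that distance does not.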